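The reaction is `C=[CH:9]C.[H]/N=[C:6](\C)[O:1]O>>[H]/N=[CH:6]\C.C=[C:9](C)[O:1]O`. How high is the barrier of this step, and how long are the four changing bonds C6-H9, O1-C9, C9-H9 and C6-O1 at the transition state? On the convention of the answer: the level is B3LYP-D3(BJ)/def2-SVP in the gas phase and the energies are given in electronic energy, unless something else is named; a barrier is counted from the separated molecules.

Which molecules meet, and which atoms do they bring? Partner A is `C=[CH:9]C`, which bears H9 and C9, and partner B is `[H]/N=[C:6](\C)[O:1]O`, which bears O1 and C6. H9 is the hydrogen on the inner alkene carbon C9. O1 is the oxygen that joins the hydroperoxy group to the imine carbon C6.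

Which bonds must change? C9-H9 breaks and C6-O1 breaks, while C6-H9 forms and O1-C9 forms. The two carbons thus exchange a hydrogen for a hydroperoxy group, and the reacting atoms C6, O1, C9 and H9 form a ring of four atoms.

What would one say from the structures alone? The forecaster reasoned that the migrating hydrogen could not bond well to both carbons in so small a ring. It reasoned that the bond from a trigonal carbon to its hydrogen should be strong, and that the carbon-oxygen bond should be reinforced by the neighbouring nitrogen. The gains on the product side were expected to do little against this. The forecaster therefore expected a barrier typical of thermal four-centre exchanges. For the geometry, the forecaster pictured the bond from C9 to hydrogen as appreciably stretched, while the new bond from oxygen to C9 was expected to be still long.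

How high is the climb? The calculation finds a barrier in electronic energy above the separated molecules at B3LYP-D3(BJ)/def2-SVP in the gas phase that comes to 95.0 kcal/mol. The blind forecast of 72.0 kcal/mol for the barrier in electronic energy above the separated molecules at B3LYP-D3(BJ)/def2-SVP in the gas phase was 23.0 kcal/mol too low.

Where does this energy go? Bending the two molecules into their saddle-point shapes has its price: the electronic distortion energy of partner A at B3LYP-D3(BJ)/def2-SVP in the gas phase, 16.9 kcal/mol, is smaller than that of partner B, 89.9 kcal/mol. Against this stands an electronic interaction energy of -11.9 kcal/mol between the two distorted partners at the transition state at B3LYP-D3(BJ)/def2-SVP in the gas phase.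

How long are the bonds? The optimised saddle point shows lengths of 1.38 Å for C6-H9 and 1.97 Å for O1-C9 and 1.28 Å for C9-H9 and 2.05 Å for C6-O1 at the transition state. For the oxygen's new bond, the forecast of 1.90 Å for O1-C9 was 0.07 Å too short, which counts as a hit. The forecast of 1.38 Å for C9-H9 was 0.10 Å too long, which counts as a hit.

How far have the bonds changed? Here by bond order is meant the Wiberg bond order in the IAO basis, by charge the IAO charge. Among the breaking bonds, the bond order of C6-O1 at the transition state, 0.32, is smaller than that of C9-H9, 0.52. Along the whole course, along the path the bonds change in one stage.

The answer: a barrier of 95.0 kcal/mol in electronic energy above the separated molecules at B3LYP-D3(BJ)/def2-SVP in the gas phase; C6-H9 at 1.38 Å and O1-C9 at 1.97 Å and C9-H9 at 1.28 Å and C6-O1 at 2.05 Å at the transition state. For steps of this kind the more reliable ωB97M-V/def2-TZVP puts the barrier about 10 kcal/mol higher than B3LYP-D3(BJ)/def2-SVP does, which would make it about 105 kcal/mol for this step.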